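`C1CCC([C@@H:7]([CH:5]=[CH2:3])[S:9][C:2]#[N:4])C1>>C1CCC(/[CH:7]=[CH:5]/[CH2:3][N:4]=[C:2]=[S:9])C1`

`Clc1cccc([C@H:7]([CH:5]=[CH2:3])[S:9][C:2]#[N:4])c1>>Clc1cccc(/[CH:7]=[CH:5]/[CH2:3][N:4]=[C:2]=[S:9])c1`

The two reactions drawn here belong to one class: read from left to right, each is a [3,3]-sigmatropic rearrangement of an allylic cyanate or thiocyanate to an isocyanate or isothiocyanate.

Same core in the cyclopentyl member and the 3-chlorophenyl member: a chain of six atoms, C3, C5, C7, S9, C2, N4. C3 is the terminal methylene carbon of a vinyl group, double-bonded to C5. C5 is attached to C7, a stereocentre carrying one hydrogen. C7 also holds S9, and S9 carries the cyano group, with C2 triple-bonded to N4. Each reactant is an allylic thiocyanate. In both, N4-C3 forms and S9-C7 breaks, and the reacting atoms form a ring of six atoms at the transition state. Along the chain, C5-C3 drops to a single bond, C7-C5 rises to a double bond, C2-S9 rises to a double bond, and N4-C2 goes from triple to double. One group is changed, the one on C7: a five-carbon ring in the cyclopentyl member, a benzene ring bearing chlorine in the 3-chlorophenyl member. That group sits directly on C7, an atom that loses a bond. The chlorine stands two ring bonds from the ring carbon attached to C7. Each product is an allylic isothiocyanate: C3 is now a methylene carbon carrying N4, and the changed group stands on alkene carbon C7, trans to C3 as drawn.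

For either member a barrier is the height above the reactant at its lowest located minimum; no lower barrier is named where the two lie within 1.0 kcal/mol; every barrier below is computed at B3LYP-D3(BJ)/def2-SVP in the gas phase; both kinds of energy rest on the geometries computed at B3LYP-D3(BJ)/def2-SVP, and the harmonic frequencies are computed there too; a zero-point-corrected energy holds the electronic energy and the zero-point energy of the harmonic vibrations.

The barriers in electronic energy are 16.3 kcal/mol for the cyclopentyl member and 12.3 kcal/mol for the 3-chlorophenyl member; the 3-chlorophenyl member's is the lower by 4.0 kcal/mol.

In the zero-point-corrected energy the barrier is 16.0 kcal/mol for the cyclopentyl member and 12.2 kcal/mol for the 3-chlorophenyl member, a gap of 3.8 kcal/mol with the 3-chlorophenyl member as the lower.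

Going from electronic energy to the zero-point-corrected energy, the barrier of the cyclopentyl member moves by -0.3 kcal/mol, that of the 3-chlorophenyl member by -0.1 kcal/mol; the gap between the two, counted as the 3-chlorophenyl member's barrier less the cyclopentyl member's, changes from -4.0 kcal/mol to -3.8 kcal/mol, by 0.2 kcal/mol.

Over 206 counted pairs, made of 148 reactions of this class, a gap moves by 0.2 kcal/mol in the median where a barrier moves by 1.1 kcal/mol (sizes alone), and by 0.3 kcal/mol or less in eight pairs of ten; of the 141 pairs whose gap is called in electronic energy, the order in the zero-point-corrected energy is the same in 138, the reverse in none and too close to call in 3; this pair is one of those counted.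

For a further pair of this class, the estimate of the gap in the zero-point-corrected energy is the gap in electronic energy, to within 0.3 kcal/mol in eight cases of ten; the barriers themselves move at least twice as far: 1.1 kcal/mol in the median against 0.2 kcal/mol; these numbers leave aside how near the harmonic treatment comes to the truth.

Worked on this pair: a move of 0.2 kcal/mol, within the allowance of 0.3 kcal/mol; and the order stands: the lower barrier is the 3-chlorophenyl member's in electronic energy and in the zero-point-corrected energy.

How often such an estimate holds was counted on some computed cases of the class; for further cases it may hold less often.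

Outside that comparison, on the same geometries, the more reliable ωB97M-V/def2-TZVP gives electronic barriers of 24.8 kcal/mol for the cyclopentyl member and 22.7 kcal/mol for the 3-chlorophenyl member.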